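Note to self, start with what sits on the reacting atoms: `[CH:8]#[N+:7][CH2-:3].Fc1cc(F)cc([C:9]#[N:2])c1>>Fc1cc(F)cc([C:9]2=[N:2][CH2:3][N:7]=[CH:8]2)c1`. As drawn, from left to right, this step is a 1,3-dipolar cycloaddition of a nitrile ylide to a nitrile. On the ylide side, C8 is a terminal carbon carrying one hydrogen, bonded to N7, the central nitrogen with the formal plus charge. C3, at the other end, is a methylene carbon with the formal minus charge, also bonded to N7. On the nitrile side, C9 is the cyano carbon, attached to a benzene ring with two fluorine atoms, each meta to the cyano group. N2 is the cyano nitrogen, with nothing on it but C9. The product carries no formal charges and is built on a five-membered ring with two nitrogens, with the fluorinated benzene ring as its substituent. C8-C9 is a new bond, and C3-N2 is a new bond. Nothing breaks as drawn. C9-N2 is triple in the nitrile and double in the ring. The triple carbon-nitrogen bond of the ylide is drawn double in the product. In the ring, C9 bears the fluorinated benzene ring, N2 and C8, while C3 is a methylene between N2 and N7. A reaction energy is the difference between the separate, relaxed molecules of the two sides; all energies are electronic energies in the gas phase; both levels are run on one set of geometries, from B3LYP-D3(BJ)/def2-SVP. For this step the calculation gives a reaction energy of -63.9 kcal/mol at B3LYP-D3(BJ)/def2-SVP and of -66.5 kcal/mol at ωB97M-V/def2-TZVP; the shift is -2.6 kcal/mol. Over 39 counted steps of this class, shifts run from -3.7 kcal/mol to -2.3 kcal/mol in eight cases of ten, with a median of -2.9 kcal/mol; this step, one of those counted, lies inside that span. With a further step of this class in hand, take 2.9 kcal/mol off the value at B3LYP-D3(BJ)/def2-SVP, and the result estimates that step's reaction energy at ωB97M-V/def2-TZVP, with a margin of 0.8 kcal/mol (how far that span reaches from its median); the margin tells how well the one level can stand in for the other in this class, not how accurate either is. For this step the rule yields -63.9 kcal/mol less 2.9 kcal/mol, that is -66.8 kcal/mol, against -66.5 kcal/mol at ωB97M-V/def2-TZVP, a gap of 0.3 kcal/mol, inside the margin.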